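Which bonds change in the step `N#C[CH2:1][C:5](=O)[N:7]=[N+:6]=[N-:3]>>N#C[CH2:1][N:7]=[C:5]=O.[N:6]#[N:3]`, and how does this step stand within its class?

The methylene carbon C1 carries a cyano group and is bonded to the carbonyl carbon C5. C5 also bears the azide chain, with N7 attached to C5, a formal positive charge on N6 and a formal negative charge on the terminal N3. As drawn, from left to right, this step is a Curtius rearrangement. The products are the isocyanate `N#C[CH2:1][N:7]=[C:5]=O` and dinitrogen `[N:6]#[N:3]`. C1-N7 is the new bond. C1-C5 and N7-N6 break. C5-N7, drawn single in the reactant, is drawn double in the isocyanate. N6-N3, drawn double in the azide chain, is drawn triple in dinitrogen. In the isocyanate, N7 has C1 and C5 as its two neighbours, and C5 has N7 and the oxygen as its two neighbours. Both products are drawn without formal charges.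

The geometries come from B3LYP-D3(BJ)/def2-SVP and stay the same at both levels; each reaction energy is taken between the separate, relaxed molecules of the two sides; the comparison is of electronic energies in the gas phase. From B3LYP-D3(BJ)/def2-SVP to ωB97M-V/def2-TZVP this step's reaction energy goes from -41.2 kcal/mol to -50.4 kcal/mol; the shift is -9.2 kcal/mol. Within the class, over 224 counted steps, the same change of level shifts the reaction energy by -9.1 kcal/mol in the median, by -9.6 kcal/mol to -8.6 kcal/mol in eight of ten; among those counted, this step lies inside that span. For a further step of this class, take 9.1 kcal/mol off its reaction energy at B3LYP-D3(BJ)/def2-SVP to estimate the one at ωB97M-V/def2-TZVP, allowing 0.5 kcal/mol, as far as that span reaches from the median; what the margin covers is the shift's spread among the counted steps, not the error of either level. On this step: -41.2 kcal/mol less 9.1 kcal/mol gives -50.3 kcal/mol, against -50.4 kcal/mol at ωB97M-V/def2-TZVP, a gap of 0.1 kcal/mol, inside the margin.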